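Faced with the structures `FC(F)[CH2:4][OH:9].COc1ccccc1[C:1](C(F)F)=[O:2]>>FC(F)[CH:4]=[O:9].COc1ccccc1[C@@H:1](C(F)F)[OH:2]`, the forecaster thought of one closed cycle through which both hydrogens would pass. As drawn, from left to right, this step is an uncatalysed transfer of two hydrogens from an alcohol to a carbonyl group. Partner A is `[OH:9][CH2:4]C(F)F`, which bears C4, H9, H4 and O9, and partner B is `COc1ccccc1[C:1](=[O:2])C(F)F`, which bears C1 and O2.

On the left, C4 carries H4, a difluoromethyl group and the hydroxyl oxygen O9, and O9 carries H9. C1 is the carbonyl carbon, double-bonded to O2, and it also bears a difluoromethyl group and the ortho-methoxyphenyl ring. Reading across the arrow, H4-C4 and O9-H9 break, H4-C1 and H9-O2 form, C4-O9 rises to a double bond and C1-O2 drops to a single bond.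

The forecaster reasoned that H4 would travel as a hydride from C4 to C1, while H9 would move as a proton from O9 to O2. The forecaster argued that no metal or acid would hold the two oxygens together, and it judged the cycle costly. The hydride would have to pass between two carbons that are not otherwise bonded. The difluoromethyl group on partner A should make C4 a poorer hydride donor and add to the barrier, while the difluoromethyl group on partner B should make C1 a better acceptor and partly compensate. The forecaster concluded that these effects would leave the barrier at the figure quoted below. Conjugation between the ring and the ketone should be lost on reduction, and the aldehyde should be destabilised by its own fluorines. The forecaster expected a slightly uphill step, with the transition state near the middle of the path. The forecaster pictured H4 roughly midway between the two carbons, with H4-C4 clearly stretched. The proton transfer should lag slightly behind the hydride transfer, with H9 still closer to O9. The forecaster concluded that the transition state should be called central.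

For the energies, the level is PBE0-D3(BJ)/def2-TZVP//B3LYP-D3(BJ)/def2-SVP in the gas phase, the energies are given in electronic energy and a barrier is counted from the separated molecules, unless something else is named. Across the arrow the calculation has a reaction energy of 5.8 kcal/mol between the separate, relaxed molecules of the two sides, in electronic energy at PBE0-D3(BJ)/def2-TZVP//B3LYP-D3(BJ)/def2-SVP in the gas phase. For the climb to the saddle point, it offers a 20.2 kcal/mol barrier above the separated molecules, in electronic energy at B3LYP-D3(BJ)/def2-SVP in the gas phase. The second figure is a 24.7 kcal/mol barrier above the separated molecules, in electronic energy at PBE0-D3(BJ)/def2-TZVP//B3LYP-D3(BJ)/def2-SVP in the gas phase. The blind forecast of 38.0 kcal/mol for the barrier in electronic energy above the separated molecules at PBE0-D3(BJ)/def2-TZVP//B3LYP-D3(BJ)/def2-SVP in the gas phase was 13.3 kcal/mol too high.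

The saddle point can be taken apart into its two partners. The electronic distortion energy of partner A at B3LYP-D3(BJ)/def2-SVP in the gas phase, 50.7 kcal/mol, is larger than that of partner B, 18.4 kcal/mol. Between the two stands an electronic interaction energy of -49.0 kcal/mol between the two distorted partners at the transition state at B3LYP-D3(BJ)/def2-SVP in the gas phase. Turning to the frontier orbitals of the separate partners, the gap from the HOMO of partner A to the LUMO of partner B at B3LYP-D3(BJ)/def2-SVP, 5.9 eV, is smaller than the gap from the HOMO of partner B to the LUMO of partner A at B3LYP-D3(BJ)/def2-SVP, 7.5 eV.

The geometry comes next. The carbon-hydrogen bond on partner A starts from H4-C4 measuring 1.11 Å at the reactant end of the path and reaches H4-C4 measuring 1.33 Å at the transition state. The forecast of 1.38 Å for H4-C4 was 0.05 Å too long, which counts as a hit. In the hydroxyl group, the computed path runs from O9-H9 measuring 0.97 Å at the reactant end of the path to O9-H9 measuring 1.21 Å at the transition state. The forecast of 1.12 Å for O9-H9 was 0.09 Å too short, which counts as a hit. The receiving atoms on partner B show H4-C1 measuring 1.35 Å and H9-O2 measuring 1.17 Å. The finished bonds stand at H4-C1 measuring 1.10 Å at the product end of the path and H9-O2 measuring 0.97 Å.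

For bond orders and charges, the charges are IAO charges and the bond orders are of Wiberg's kind, in the IAO basis, at B3LYP-D3(BJ)/def2-SVP. On the departing side, the bond order of O9-H9 at the transition state, 0.41, is smaller than that of H4-C4, 0.47. On the receiving side, the bond order of H4-C1 at the transition state, 0.44, and that of H9-O2, 0.46, are about the same. The guess that the proton would lag behind the hydride, with H9 still closer to O9, does not hold. The two carbon-oxygen bonds show a C4-O9 bond order of 1.33 at the transition state and a C1-O2 bond order of 1.27. The carbinol carbon carries C4 with a charge of -0.05 e at the reactant end of the path, then C4 with a charge of 0.11 e at the transition state. The carbonyl carbon shows C1 with a charge of 0.34 e at the reactant end of the path, then C1 with a charge of 0.22 e at the transition state.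

There remains the shape of the passage. The path runs in one stage. The four forming and breaking bonds have made 51% of their change in bond order on average at the transition state, and the optimised structure has a synchronicity of 0.97 at the transition state. For the position of the saddle point on the path, the blind forecast that the transition state would be central holds: the saddle point is central.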